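How high is the barrier of the step below, and in which kind of energy and from which zero is it counted? In `CC(=O)OCO[BH:7]OCOC(C)=O`, B7 carries H7 and two oxygen atoms, and each oxygen leads through a methylene group to an acetoxy group. In `[CH:5]#[CH:2]`, C5 and C2 each carry one hydrogen and share a triple bond. The step as drawn is `[CH:5]#[CH:2].CC(=O)OCO[BH:7]OCOC(C)=O>>CC(=O)OCO[B:7](OCOC(C)=O)[CH:5]=[CH2:2]`. Two bonds form, C5-B7 and C2-H7, and one breaks, B7-H7, while C5-C2 is drawn as a double bond in the product.

The step drawn here, read from left to right, is a hydroboration of an alkyne by a free monomeric borane, boron and hydrogen adding to one side over four centres.

From the structures one would expect the two oxygen atoms to donate lone pairs into the empty orbital of boron. That backfilling should make boron a weaker acceptor and should strengthen the B7-H7 bond. The forecaster reasoned that the alkyne would then have to approach closer, with more distortion of both partners. It thought that the ester groups would pull a little density from oxygen and that the methylene spacers would insulate that effect. The forecaster judged that unsubstituted acetylene would offer no stabilizing polarization in the transition state. The forecaster reasoned that exchanging a pi bond and the boron-hydrogen bond for a carbon-hydrogen bond and a boron-carbon bond should release energy. It expected the alkoxy groups to reduce that driving force by stabilizing the borane. It guessed one value for the barrier and one for the reaction energy.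

What follows is electronic energy at ωB97M-V/def2-TZVP on geometries from B3LYP-D3(BJ)/def2-SVP in the gas phase wherever nothing else is named, with each barrier counted from the separated molecules. The calculation gives a barrier of 26.8 kcal/mol in electronic energy above the separated molecules at ωB97M-V/def2-TZVP//B3LYP-D3(BJ)/def2-SVP in the gas phase. The blind forecast of 26.0 kcal/mol for the barrier in electronic energy above the separated molecules at ωB97M-V/def2-TZVP//B3LYP-D3(BJ)/def2-SVP in the gas phase lies 0.8 kcal/mol under the calculated value and counts as a hit.

The kinds of energy come next, in turn. Zero-point energy brings a barrier of 27.5 kcal/mol in electronic energy with zero-point energy above the separated molecules at ωB97M-V/def2-TZVP//B3LYP-D3(BJ)/def2-SVP in the gas phase. Enthalpy brings a barrier of 26.3 kcal/mol in enthalpy above the separated molecules at ωB97M-V/def2-TZVP//B3LYP-D3(BJ)/def2-SVP in the gas phase. The next kind in the series yields a barrier of 38.8 kcal/mol in free energy (harmonic, 1 atm) above the separated molecules at ωB97M-V/def2-TZVP//B3LYP-D3(BJ)/def2-SVP in the gas phase. The treatment of low modes after Grimme gives each vibration an entropy between that of a harmonic oscillator and that of a free rotor, closer to the rotor the softer the vibration, and it leaves zero-point energy and enthalpy harmonic. That treatment yields a barrier of 38.5 kcal/mol in free energy (low modes after Grimme, 1 atm) above the separated molecules at ωB97M-V/def2-TZVP//B3LYP-D3(BJ)/def2-SVP in the gas phase. A change of standard state appears in a barrier of 36.9 kcal/mol in free energy (harmonic, 1 M) above the separated molecules at ωB97M-V/def2-TZVP//B3LYP-D3(BJ)/def2-SVP in the gas phase. Both treatments at once appear in a barrier of 36.6 kcal/mol in free energy (low modes after Grimme, 1 M) above the separated molecules at ωB97M-V/def2-TZVP//B3LYP-D3(BJ)/def2-SVP in the gas phase.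

The count can also start from the complex that the two partners form. From that zero the saddle point stands at a barrier of 30.1 kcal/mol in electronic energy above the complex of the two partners at ωB97M-V/def2-TZVP//B3LYP-D3(BJ)/def2-SVP in the gas phase. The same saddle point also shows a barrier of 28.5 kcal/mol in enthalpy above the complex of the two partners at ωB97M-V/def2-TZVP//B3LYP-D3(BJ)/def2-SVP in the gas phase. The list goes on with a barrier of 33.2 kcal/mol in free energy (harmonic, 1 atm) above the complex of the two partners at ωB97M-V/def2-TZVP//B3LYP-D3(BJ)/def2-SVP in the gas phase. Grimme's treatment yields a barrier of 31.9 kcal/mol in free energy (low modes after Grimme, 1 atm) above the complex of the two partners at ωB97M-V/def2-TZVP//B3LYP-D3(BJ)/def2-SVP in the gas phase.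

How far apart do the two zeros lie? Counted from the complex of the two partners the barrier in electronic energy at B3LYP-D3(BJ)/def2-SVP in the gas phase is 6.2 kcal/mol higher than counted from the separated molecules. Keep basis-set superposition in mind: with a double-zeta basis, partners that sit close use each other's basis functions, so the complex and the saddle point both come out a few kcal/mol too low relative to the separated molecules.

Where does the step lead? The path ends with a reaction energy in electronic energy between the minima at the two ends of the path at ωB97M-V/def2-TZVP//B3LYP-D3(BJ)/def2-SVP in the gas phase that comes to -45.2 kcal/mol. The same two ends show a reaction energy in electronic energy between the minima at the two ends of the path at B3LYP-D3(BJ)/def2-SVP in the gas phase that comes to -47.6 kcal/mol. The separated molecules give a reaction energy in electronic energy between the separate, relaxed molecules of the two sides at ωB97M-V/def2-TZVP//B3LYP-D3(BJ)/def2-SVP in the gas phase that comes to -48.5 kcal/mol. The blind forecast of -33.0 kcal/mol for the reaction energy in electronic energy between the separate, relaxed molecules of the two sides at ωB97M-V/def2-TZVP//B3LYP-D3(BJ)/def2-SVP in the gas phase lies 15.5 kcal/mol over the calculated value.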